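The bonds to make and break sit in `C[C@@H:6]([OH:2])[CH2:7][CH:1]=[O:4]>>C[CH:6]=[O:2].[OH:4][CH:1]=[CH2:7]`: O4-H2 has to be made, O2-H2 and C6-C7 have to be broken. This step is classed by the bonds that change in it: a hydrogen-oxygen bond forms, a carbon-carbon bond breaks, a hydrogen-oxygen bond breaks, a carbon-carbon single bond becomes a double bond, a carbon-oxygen single bond becomes a double bond and a carbon-oxygen double bond becomes a single bond; the other members are steps that start from one molecule, taken from two public data sets and computed anew, that share this pattern. The sorting looks at the changing bonds and at which of them share an atom, at nothing beyond in the molecule; the members hold up to 10 non-hydrogen atoms.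

The starting material `C[C@@H:6]([OH:2])[CH2:7][CH:1]=[O:4]` is an aldehyde that also carries a hydroxyl group. C1 is the aldehyde carbon: it bears one hydrogen and its double bond to O4. Beside it stands C7, a methylene carbon with two hydrogens. C6 is bonded to C7; it is a stereocentre and bears a methyl group, one hydrogen and the hydroxyl oxygen O2, and O2 carries H2. H2 passes from O2 to O4, and C6-C7 breaks, leaving two molecules. C6-O2 rises to a double bond, and the C6 end leaves as acetaldehyde `C[CH:6]=[O:2]`, with C6 as its carbonyl carbon and no stereocentre. C7-C1 rises to a double bond and C1-O4 drops to a single bond, giving vinyl alcohol `[CH2:7]=[CH:1][OH:4]`, with O4 now a hydroxyl oxygen on C1 and C7 a methylene end. At the saddle point the reacting atoms form a ring of six atoms.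

Gas phase, electronic energies, barriers from the minimum at the reactant end of the path; the geometries come from B3LYP-D3(BJ)/def2-SVP. 33.2 kcal/mol at B3LYP/def2-SVP, 32.6 kcal/mol at B3LYP-D3(BJ)/def2-SVP: this step's barrier moves by -0.6 kcal/mol between the two. Of its class 36 steps are computed alike: for them that move has a median of -0.5 kcal/mol, and eight of ten lie between -0.8 kcal/mol and 0.0 kcal/mol: this step lies inside that span. A small median move, -0.5 kcal/mol: the allowance is what to mind; for a next step of this class computed alike, add the class's median to its barrier at B3LYP/def2-SVP and allow 0.5 kcal/mol either way for the barrier at B3LYP-D3(BJ)/def2-SVP: of the steps counted, eight of ten or more bear that out. This step's own barriers, 33.2 kcal/mol at B3LYP/def2-SVP and 32.6 kcal/mol at B3LYP-D3(BJ)/def2-SVP, differ by 0.6 kcal/mol; the sum with the median, 32.7 kcal/mol, is 0.1 kcal/mol off, within the allowance. This step is one of the 36 steps counted.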